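Which bonds have to be made and broken in `c1coc([C@H:1]([CH:6]=[CH2:5])[O:2][C:4]#[N:9])n1>>c1coc(/[CH:1]=[CH:6]\[CH2:5][N:9]=[C:4]=[O:2])n1`, and what barrier does the calculation give for that step?

The bond to be made is N9-C5 and the bond to be broken is O2-C1. As drawn, from left to right, this step is a [3,3]-sigmatropic rearrangement of an allylic cyanate or thiocyanate to an isocyanate or isothiocyanate. The reactant has a five-membered oxazole ring, and the ring carbon lying between the ring oxygen and the ring nitrogen carries C1. C1 is a stereocentre as drawn: it bears one hydrogen, that ring carbon, O2 and C6. C6 bears one hydrogen and is double-bonded to C5, a methylene end with two hydrogens. O2 links C1 to the cyano group, whose carbon is C4 and whose nitrogen is N9, joined by a triple bond. C5 and N9 stand at the two ends of a chain of six atoms: C5, C6, C1, O2, C4, N9.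

Besides N9-C5 and O2-C1, four bonds change their order in the same step. C1-C6 rises to a double bond and C6-C5 drops to a single bond. C4-O2 rises to a double bond and N9-C4 drops to a double bond. At the saddle point the reacting atoms form a ring of six atoms.

In the product, C1 bears its hydrogen, the ring carbon and the double bond to C6, and that double bond is drawn with the ring and C5 cis. C5 now bears N9 and keeps its two hydrogens. C4 is double-bonded to both N9 and O2, which makes an isocyanate group with O2 as its terminal oxygen. The oxazole ring stands unchanged on both sides of the arrow.

The geometries come from B3LYP-D3(BJ)/def2-SVP; the barriers, electronic energies in the gas phase, count from the reactant at its lowest located minimum. The barrier of this step: 9.7 kcal/mol at B3LYP/def2-SVP; 8.2 kcal/mol at B3LYP-D3(BJ)/def2-SVP; the move, -1.5 kcal/mol. Among the 165 steps of its class computed alike the median move is -1.8 kcal/mol; between -2.7 kcal/mol and -0.8 kcal/mol lie eight of ten: this step lies inside that span. A next step of this class computed alike: its barrier at B3LYP/def2-SVP plus the class's median, give or take 1.0 kcal/mol, is what to expect at B3LYP-D3(BJ)/def2-SVP: it held in eight of ten or more of these steps. On this step itself 9.7 kcal/mol with the median added gives 7.9 kcal/mol, 0.3 kcal/mol from the 8.2 kcal/mol at B3LYP-D3(BJ)/def2-SVP: within that allowance.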